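The bonds we have to deal with stand in this drawing: `C[C:3](/[CH:6]=[CH:5]/c1ccccc1F)=[N+:1]=[N-:2]>>C[C:3]1=[CH:6][C@H:5](c2ccccc2F)[N:2]=[N:1]1`. One bond forms, C5-N2, and the drawing shows none breaking. N2 is the end nitrogen of the diazo group, and C5 is the vinyl carbon that carries the fluorophenyl ring. C6-C3 rises to a double bond, and C5-C6 and C3-N1 each drop to a single bond. The drawn product holds a five-membered ring.

The step drawn here, read from left to right, is a 1,5-electrocyclisation of a vinyldiazo compound to a 3H-pyrazole.

So let us put our questions on the board. How high is the climb from the open chain to the saddle point? When we say "the barrier", which number do we mean? Does the kind of energy move that number, and does the level of theory move it?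

We fix our convention: energies are given in electronic energy at ωB97M-V/def2-TZVP//B3LYP-D3(BJ)/def2-SVP in the gas phase and a barrier is counted from the minimum at the reactant end of the path, unless something else is named. On that footing, the calculation gives a 22.6 kcal/mol barrier at ωB97M-V/def2-TZVP//B3LYP-D3(BJ)/def2-SVP in the gas phase, in electronic energy, above the minimum at the reactant end of the path.

Now we walk through the kinds of energy, starting from that bare electronic value. Zero-point energy is the vibrational energy that a molecule keeps even in its lowest vibrational state. With that term in, we write down a 21.7 kcal/mol barrier at ωB97M-V/def2-TZVP//B3LYP-D3(BJ)/def2-SVP in the gas phase, in electronic energy with zero-point energy, above the minimum at the reactant end of the path. Passing to enthalpy, we have a 21.0 kcal/mol barrier at ωB97M-V/def2-TZVP//B3LYP-D3(BJ)/def2-SVP in the gas phase, in enthalpy, above the minimum at the reactant end of the path. For free energy, the board carries a 23.0 kcal/mol barrier at ωB97M-V/def2-TZVP//B3LYP-D3(BJ)/def2-SVP in the gas phase, in free energy (harmonic, 1 atm), above the minimum at the reactant end of the path. Changing the standard state, we get a 23.0 kcal/mol barrier at ωB97M-V/def2-TZVP//B3LYP-D3(BJ)/def2-SVP in the gas phase, in free energy (harmonic, 1 M), above the minimum at the reactant end of the path. Then we take up the treatment of the low modes, which brings a 22.6 kcal/mol barrier at ωB97M-V/def2-TZVP//B3LYP-D3(BJ)/def2-SVP in the gas phase, in free energy (low modes after Grimme, 1 atm), above the minimum at the reactant end of the path. The same treatment at the other standard state brings a 22.6 kcal/mol barrier at ωB97M-V/def2-TZVP//B3LYP-D3(BJ)/def2-SVP in the gas phase, in free energy (low modes after Grimme, 1 M), above the minimum at the reactant end of the path.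

Next we keep the geometries as they are and change the level of theory. In the calculation, the barrier in electronic energy above the minimum at the reactant end of the path in the gas phase, always with the saddle point and the minima on both sides as optimised at B3LYP-D3(BJ)/def2-SVP, comes to 22.3 kcal/mol at B3LYP-D3(BJ)/def2-SVP, 21.6 kcal/mol at PBE0-D3(BJ)/def2-TZVP, 24.2 kcal/mol at ωB97X-D/def2-TZVP and 22.6 kcal/mol at ωB97M-V/def2-TZVP. We now compare each new level with the level of the geometries. The first comparison runs like this: set against B3LYP-D3(BJ)/def2-SVP, PBE0-D3(BJ)/def2-TZVP//B3LYP-D3(BJ)/def2-SVP moves the barrier, counted from the minimum at the reactant end of the path, by 0.7 kcal/mol: the two values count as about the same; both barriers are in electronic energy in the gas phase. We turn to the other functional on the board, and set against B3LYP-D3(BJ)/def2-SVP, ωB97X-D/def2-TZVP//B3LYP-D3(BJ)/def2-SVP raises the barrier, counted from the minimum at the reactant end of the path, by 1.9 kcal/mol; both barriers are in electronic energy in the gas phase.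

Where does the step lead, once the ring is closed? The ring closure has a reaction energy of -12.4 kcal/mol at ωB97M-V/def2-TZVP//B3LYP-D3(BJ)/def2-SVP in the gas phase, in electronic energy, between the minima at the two ends of the path. The same step has a reaction energy of -1.9 kcal/mol at B3LYP-D3(BJ)/def2-SVP in the gas phase, in electronic energy, between the minima at the two ends of the path.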